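`FC(F)(F)c1c[n:9][c:3]([N:4]=[N+:5]=[N-:7])s1>>FC(F)(F)c1c[n:9]2[n:7][n:5][n:4][c:3]2s1`

`Fc1c[n:9][c:3]([N:4]=[N+:5]=[N-:7])s1>>Fc1c[n:9]2[n:7][n:5][n:4][c:3]2s1`

Taken from left to right as drawn, each of the two reactions is an azide-tetrazole ring closure.

The trifluoromethyl member and the fluoro member share the same reacting atoms: an azide chain, N4, N5 and N7, attached through N4 to ring carbon C3, with ring nitrogen N9 bonded to C3. On the left-hand side of each reaction stands one molecule, a five-membered ring of sulfur, N9, C3 and two other carbons, with the azide chain open. On the right-hand side stands one molecule again, made of the same atoms, with the chain closed back onto the ring. N9-N7 forms, and this new bond closes a five-membered ring of N9, N7, N5, N4 and C3, which shares the C3-N9 bond with the sulfur ring. No link between two atoms is gone. With the right-hand ring written in localised double bonds, C3-N4 rises to a double bond, and C3-N9 and N4-N5 each drop to a single bond.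

The one changed group is a trifluoromethyl group in the trifluoromethyl member and a fluorine atom in the fluoro member. On both sides it sits on the ring carbon bonded to sulfur and to the hydrogen-bearing ring carbon. Sulfur separates that carbon from C3, and the hydrogen-bearing carbon separates it from N9, which places the group further off, neither on an atom whose bonds change nor next to one.

Lower means further towards the negative; at 1.0 kcal/mol or less apart, two reaction energies are too close to call; the four reaction energies are electronic energies, computed for the gas phase; one definition serves both members: right-hand side less left-hand side, taken between the reactant and the product, each at its lowest located minimum; structures are not part of the comparison: reactants and products are those optimised at B3LYP-D3(BJ)/def2-SVP for both levels.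

The trifluoromethyl member has a reaction energy of 9.6 kcal/mol at B3LYP/def2-SVP, the fluoro member one of 7.5 kcal/mol: the fluoro member is lower in reaction energy by 2.1 kcal/mol.

Taken at B3LYP-D3(BJ)/def2-SVP, the reaction energy is 8.6 kcal/mol in the trifluoromethyl member's case and 6.6 kcal/mol in the fluoro member's, so that the fluoro member lies 2.0 kcal/mol lower.

The fluoro member's reaction energy less the trifluoromethyl member's equals the energy of an exchange on paper, in which the fluoro member's reaction runs forwards and the trifluoromethyl member's backwards.

On going from B3LYP/def2-SVP to B3LYP-D3(BJ)/def2-SVP the reaction energy of the trifluoromethyl member shifts by -1.0 kcal/mol, the one of the fluoro member by -0.9 kcal/mol; the difference between the two changes by 0.1 kcal/mol, from -2.1 kcal/mol to -2.0 kcal/mol.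

For 447 counted pairs from 391 reactions of the class, a pair's difference changes by a median of 0.1 kcal/mol, against 0.7 kcal/mol for a reaction energy alone, both as sizes; in eight pairs out of ten the change is 0.1 kcal/mol or less; ranking is possible at B3LYP/def2-SVP for 166 pairs: at B3LYP-D3(BJ)/def2-SVP the ranking comes out the same in 159, opposite in none, too close to call in 7; the pairs counted for the class include this pair.

If a further pair from the class is to be judged, estimate the difference at B3LYP-D3(BJ)/def2-SVP by the one at B3LYP/def2-SVP; eight times out of ten the two lie within 0.1 kcal/mol; of the 166 ranked pairs the ranking survives in 159; a difference changes by 0.1 kcal/mol in the median, a reaction energy on its own shifts by 0.7 kcal/mol: at least twice as much; agreement between the two settings is counted; the accuracy of either level is a separate matter.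

This pair's own difference changes by 0.1 kcal/mol between the two settings, within the rule's 0.1 kcal/mol; and the fluoro member keeps the lower reaction energy from B3LYP/def2-SVP to B3LYP-D3(BJ)/def2-SVP.

How often such an estimate holds was counted on some computed cases of the class; for further cases it may hold less often.

B3LYP-D3(BJ)/def2-SVP puts the reaction energies too high: on the same geometries ωB97M-V/def2-TZVP gives +1.8 kcal/mol for the trifluoromethyl member and -0.6 kcal/mol for the fluoro member.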